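Question: along the path of the hydrogen shift `OC1CN([CH:5]=[O:9])[CH2:2]1>>O[C@H]1C[N+](=[CH:5][OH:9])[CH-:2]1`, where does the transition state lie, how do the two bonds to H2 change, and how high is the barrier?

The reactant `[O:9]=[CH:5]N1CC(O)[CH2:2]1` is a four-membered ring of three carbons and one nitrogen. The nitrogen carries a formyl group, made of C5 and its doubly bonded oxygen O9. C2 is a ring carbon directly attached to that nitrogen, and it bears H2. The hydroxyl group stands on the ring carbon opposite the nitrogen, which is the other neighbour of C2. In the product `[OH:9][CH:5]=[N+]1[CH-:2][C@@H](O)C1` the hydrogen has moved. C2-H2 breaks and O9-H2 forms. As drawn, C2 then has a formal negative charge, the nitrogen a formal positive charge and a double bond to C5, and C5-O9 drops to a single bond. The reacting atoms H2, C2, the nitrogen, C5 and O9 close a ring of five atoms in the transition state.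

What would one expect from the structures alone? The forecaster reasoned that the product, with its separated charges inside a small ring and nothing in the gas phase to steady them beyond the neighbouring positive centre, should lie high above the reactant. It reasoned that the hydroxyl group would be too remote to help. The forecaster concluded that a saddle point on such a climb should look like the product and so come late. On the sequence, the forecaster argued that the carbon of C2-H2 would resist giving up its hydrogen, and that the oxygen-hydrogen bond would become a real bond only once the hydrogen had almost arrived. It therefore expected C2-H2 to change ahead of O9-H2. The forecaster pictured one continuous motion with a single saddle and no intermediate. The barrier was expected to be very high, the cost of reaching the product plus some extra.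

Now the path itself. Two conventions come in here: by bond order is meant the Wiberg bond order in the IAO basis, and barriers are counted from the minimum at the reactant end of the path; unless something else is named they are given in electronic energy, in the gas phase, at B3LYP-D3(BJ)/def2-SVP.

On the sequence of the two bonds to H2: the blind forecast that C2-H2 would change before O9-H2 along the path does not hold: along the path O9-H2 and C2-H2 change together. On the number of stages: the forecast that the path would run in one stage holds: the path has a single stage. As for the saddle point, the transition state lies at 35% of the stretch of the path in which the bonds change. On its character: the blind forecast that the transition state would be late holds: judged by how far the bond changes have come, the transition state is late.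

Beyond the saddle point the thing to look at is where H2 stands between its old and its new partner. The calculation gives a point there: 49% into the stretch of the path in which the bonds change, the electronic energy at B3LYP-D3(BJ)/def2-SVP in the gas phase stands at 53.8 kcal/mol above the minimum at the reactant end of the path; O9-H2 is 1.02 Å long (bond order 0.71), C2-H2 is 1.97 Å long (0.16). What remains to check is the distance of H2 from C2 and the energy at the product end of the stretch, where the calculation gives this: 98% into that stretch the energy stands at 52.5 kcal/mol; O9-H2 is 1.00 Å long (bond order 0.79), C2-H2 is 2.27 Å long (0.07).

How high is the climb? The calculation gives a 54.0 kcal/mol barrier in electronic energy above the minimum at the reactant end of the path at B3LYP-D3(BJ)/def2-SVP in the gas phase. On the same geometries it gives a 54.0 kcal/mol barrier in electronic energy above the minimum at the reactant end of the path at ωB97M-V/def2-TZVP//B3LYP-D3(BJ)/def2-SVP in the gas phase. On the height: the blind forecast of 58.0 kcal/mol for the barrier in electronic energy above the minimum at the reactant end of the path at B3LYP-D3(BJ)/def2-SVP in the gas phase came out 4.0 kcal/mol too high.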